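`CS[C@]1(C)C[C@H:7]2[C:2](=O)[O:8][C@@H:3]1[CH:6]=[CH:9]2>>O=[C:2]=[O:8].CS[C@]1(C)C[CH:7]=[CH:9][CH:6]=[CH:3]1`

`CC1(C)C[C@H:7]2[C:2](=O)[O:8][C@@H:3]1[CH:6]=[CH:9]2>>O=[C:2]=[O:8].CC1(C)C[CH:7]=[CH:9][CH:6]=[CH:3]1`

As drawn, from left to right, either reaction is a retro-Diels-Alder loss of carbon dioxide from the bicyclic adduct of a 2-pyrone and an alkene.

The methylthio member and the methyl member share one bicyclic lactone skeleton. Its bridgehead carbons, C7 and C3, are joined by three bridges of two atoms each: the ester unit C2 and O8, with C2 bonded to C7 and O8 to C3; the alkene carbons C9 and C6, with C9 on C7 and C6 on C3; and a saturated bridge in which a methylene group stands on C7 and a quaternary carbon on C3. In both members C7-C2 and C3-O8 break, and no bond forms between atoms that were unbonded. C7-C9 rises to a double bond, C6-C3 rises to a double bond, O8-C2 rises to a double bond, and C9-C6 drops to a single bond. The products are carbon dioxide, built from C2, O8 and the carbonyl oxygen, and a cyclohexadiene. The one change sits on the quaternary carbon, which carries two methyl groups in the methyl member and one methyl group and one methylthio group in the methylthio member. That carbon is bonded to C3, an atom that gives up its bond to O8, and none of its own bonds changes; it remains a saturated ring carbon of the cyclohexadiene.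

Two barriers that lie 1.0 kcal/mol or less apart count as too close to call; both levels use one set of geometries, optimised at B3LYP-D3(BJ)/def2-SVP; both members' barriers are counted from the reactant at its lowest located minimum; every barrier below is an electronic energy in the gas phase. At B3LYP-D3(BJ)/def2-SVP the calculation gives 28.4 kcal/mol for the methylthio member and 32.1 kcal/mol for the methyl member: the methylthio member has the lower barrier, by 3.7 kcal/mol. For the methylthio member the barrier at ωB97M-V/def2-TZVP is 36.2 kcal/mol, for the methyl member it is 39.1 kcal/mol, a gap of 2.9 kcal/mol with the methylthio member as the lower. The methylthio member's barrier moves by +7.8 kcal/mol from B3LYP-D3(BJ)/def2-SVP to ωB97M-V/def2-TZVP, the methyl member's by +7.0 kcal/mol; the gap between the two, counted as the methyl member's barrier less the methylthio member's, changes from +3.7 kcal/mol to +2.9 kcal/mol, by 0.8 kcal/mol. For the 115 pairs counted in this class, which 117 reactions make up, the same change of level moves a barrier by 7.0 kcal/mol in the median and a pair's gap by 0.2 kcal/mol, sizes without sign; eight of ten gaps move by 0.4 kcal/mol or less; the order that is called at B3LYP-D3(BJ)/def2-SVP, in 26 pairs, stands at ωB97M-V/def2-TZVP in 19, is turned round in none and is too close to call in 7; this pair is one of those counted. Should a further pair of this class come up, the gap at ωB97M-V/def2-TZVP is usually found within 0.4 kcal/mol of the gap at B3LYP-D3(BJ)/def2-SVP; a single barrier is another matter: its median move, 7.0 kcal/mol, is at least twice the gap's, 0.2 kcal/mol; how true either level is lies outside these numbers. This pair's own move of the gap, 0.8 kcal/mol, lies beyond the 0.4 kcal/mol that covers eight cases of ten; the methylthio member has the lower barrier at B3LYP-D3(BJ)/def2-SVP and at ωB97M-V/def2-TZVP alike: the order holds.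

How often such an estimate holds was counted on some computed cases of the class; for further cases it may hold less often.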